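Hydroxyl groups sit on both alkene carbons of the enediol, and an amino group sits on the carbonyl carbon of formamide, in `O/[CH:8]=[CH:6]/O.N[CH:3]=[O:9]>>N[CH:3]1[O:9][CH:6](O)[CH:8]1O`. A carbon-carbon bond forms, a carbon-oxygen bond forms, a carbon-carbon double bond becomes a single bond and a carbon-oxygen double bond becomes a single bond: this pattern the step shares with the other members of its class, steps that start from two molecules, all from a public data set, all recomputed at one level. The class takes in which changing bonds share an atom and leaves out all else in a structure; in size the members go up to 10 non-hydrogen atoms. One molecule is the enediol, in which C6 and C8 are joined by a double bond; each of these carbons carries one hydroxyl group and one hydrogen, and the two hydroxyl groups stand trans across the double bond as drawn. The other molecule is formamide, in which C3 carries the amino group and one hydrogen and is double-bonded to the oxygen O9. C3-C8 forms between the amide carbon and one alkene carbon. O9-C6 forms between the amide oxygen and the other alkene carbon. C6-C8 drops to a single bond, and C3-O9 drops to a single bond. At the saddle point the reacting atoms C3, C8, C6 and O9 form a ring of four atoms. The product is an oxetane, whose ring is closed by the two new bonds. Its C3 bears nitrogen and oxygen on one saturated carbon, along with a hydrogen and its new neighbour C8. Its C6 bears two oxygens, the hydroxyl oxygen and O9, and its C8 bears a hydroxyl group, a hydrogen and two ring carbons. The two barriers are taken from the separated molecules; one level serves throughout, B3LYP-D3(BJ)/def2-SVP, for geometries and harmonic frequencies too; free energies are for ideal gases at 1 atm each, 298.15 K; in this class two molecules meet at the saddle point. A Gibbs free energy of activation adds to the electronic barrier the changes in zero-point energy, thermal enthalpy and, times minus the temperature, entropy. In electronic energy the barrier is 47.2 kcal/mol, in free energy 61.9 kcal/mol: this step's correction comes to +14.7 kcal/mol. +14.1 kcal/mol is the entropy term by itself: where two molecules moved and turned freely, one unit does so at the saddle point, and the rest has become vibration. 181 of this class's steps give a median correction of +13.7 kcal/mol; their middle four fifths span +12.1 kcal/mol to +15.3 kcal/mol; the step told here lies inside that range. An estimate for a further step of the class: its electronic barrier and 13.7 kcal/mol on top, give or take 1.6 kcal/mol; at least four counted steps in five bear that out. 47.2 kcal/mol plus 13.7 kcal/mol makes 60.9 kcal/mol; computed: 61.9 kcal/mol; the gap, 1.0 kcal/mol, lies inside the margin.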